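Which bonds change when the azide closes in `COC(OC)c1ccc[n:8][c:4]1[N:5]=[N+:2]=[N-:9]>>COC(OC)c1ccc[n:8]2[c:4]1[n:5][n:2][n:9]2`, and how high is the barrier of this step?

One bond has to be made, N8-N9, and no bond has to be broken outright. In the same step C4-N5 gains double-bond character.

The reactant is built on a pyridine ring. N8 is its ring nitrogen, and C4 is the ring carbon beside N8. C4 carries the azide chain, which runs from N5 through N2 to the terminal N9. As drawn, N2 bears a formal positive charge and N9 a formal negative charge, while N8 bears none. The other ring neighbour of C4 carries the dimethoxymethyl group, with its two methoxy groups on one carbon. That group stands outside the reacting atoms and keeps all its bonds as drawn.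

Tracing the atoms from N9 back along the chain gives N2, N5, C4 and then N8, so N9 and N8 are the two ends of one open chain of atoms. Joining those ends closes a ring. N8 has two ring neighbours in the reactant and takes N9 as its third neighbour in the product.

The product is a fused bicycle: a five-membered ring of four nitrogens and one carbon shares one edge with the six-membered pyridine ring. As drawn, it bears no formal charges. Every atom of the reactant is still present, so the step is an isomerisation, and no hydrogen moves. The question left for the calculation is the barrier on the way from the open azide to the closed ring.

Each number in a solvent rests on single points at the gas-phase geometries, in electronic energy at B3LYP-D3(BJ)/def2-SVP, and is set against the gas phase; the barrier is counted from the minimum at the reactant end of the path; up to 0.5 kcal/mol counts as about the same. In the calculation, the ring closure has a barrier of 20.3 kcal/mol in the gas phase. In acetonitrile the conductor-like model lowers the barrier by 1.5 kcal/mol and SMD lowers it by 2.2 kcal/mol. In toluene the conductor-like model lowers the barrier by 0.7 kcal/mol and SMD lowers it by 1.3 kcal/mol. In the conductor-like model the barrier comes out 0.8 kcal/mol lower in acetonitrile than in toluene. The charges are IAO charges. The labelled atoms are the ring nitrogen N8, the ring carbon C4 and the three azide nitrogens N5, N2 and N9, and the bonds that change at them are the new N8-N9 bond, C4-N5 and N2-N9. At the transition state the labelled atoms bear 0.36 e less charge, signs aside, than at the reactant end of the path. Of every 100 steps computed alike whose labelled atoms bear over 0.10 e less charge, signs aside, at the transition state, acetonitrile in the conductor-like model lowers the barrier in 31, leaves it about the same in 36 and raises it in 33: this step is one of the 31 with the lower barrier; in SMD acetonitrile lowers this step's barrier.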